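Start with what sits on the carbons that react. The substrate `C/[C:2](O)=[C:9](/N)[C:3](O)=[CH2:8]` is a four-carbon diene chain running C8, C3, C9, C2. C8 is a plain methylene end. C3 next to it bears a hydroxyl group. C9 bears an amino group. C2, the other terminus, bears a methyl group and a hydroxyl group. The partner is dihydrogen, `[H][H]`, and the outcome is `C[CH:2](O)/[C:9](N)=[C:3](\O)[CH3:8]`.

Comparing the drawings gives the bond changes. C8-Ha forms and C2-Hb forms, while Hb-Ha breaks. C8-C3 drops to a single bond, C2-C9 drops to a single bond, and C9-C3 rises to a double bond. The four carbons and the two hydrogens make up a ring of six atoms at the transition state.

What would one expect from the drawings alone? The forecaster reasoned that six electrons moving round a closed loop should pass over a single saddle point with no intermediate. It reasoned that the hydroxyl group on C3 should push electron density onto C8, so that the contact of Ha with this open methylene end would be set up while dihydrogen was still to come apart. The forecaster thought that Hb would reach the more heavily substituted C2 afterwards. The forecaster argued that splitting a strong bond across two diene ends should cost a good deal of energy, and that the donor groups would take something off that cost. The saddle point was expected to be central on the path.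

Now the path itself, from the reactant end. Two conventions are needed for it: what follows is electronic energy at B3LYP-D3(BJ)/def2-SVP in the gas phase wherever nothing else is named, with each barrier counted from the complex of the two partners, and the charges are IAO charges and the bond orders are of Wiberg's kind, in the IAO basis. The place to look at the outset is the gap between each hydrogen and its carbon: 2% into the stretch of the path in which the bonds change, the electronic energy at B3LYP-D3(BJ)/def2-SVP in the gas phase stands at 25.1 kcal/mol above the complex of the two partners; C2-Hb is 2.13 Å long (bond order 0.03), C8-Ha is 2.02 Å long (0.06), Hb-Ha is 0.79 Å long (0.92).

Where is the top? In the calculation, the transition state lies at 62% of the stretch of the path in which the bonds change. The climb comes out as a 52.7 kcal/mol barrier in electronic energy above the complex of the two partners at B3LYP-D3(BJ)/def2-SVP in the gas phase. A single-point check on the same geometry puts it at a 57.2 kcal/mol barrier in electronic energy above the complex of the two partners at ωB97M-V/def2-TZVP//B3LYP-D3(BJ)/def2-SVP in the gas phase. On the height, the blind forecast of 42.0 kcal/mol for the barrier in electronic energy above the complex of the two partners at B3LYP-D3(BJ)/def2-SVP in the gas phase was 10.7 kcal/mol too low.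

Beyond the top, the thing to watch is what remains between the two hydrogens and how each now stands to its carbon: 79% into the stretch of the path in which the bonds change, the electronic energy at B3LYP-D3(BJ)/def2-SVP in the gas phase stands at 43.3 kcal/mol above the complex of the two partners; C2-Hb is 1.41 Å long (bond order 0.68), C8-Ha is 1.22 Å long (0.79), Hb-Ha is 1.48 Å long (0.12).

Three questions are left. Regarding where the saddle point sits, the blind forecast that the transition state would be central holds: judged by how far the bond changes have come, the transition state is central. The forecast that the path would run in one stage holds: the path runs in one stage. The sequence of the bond changes: the forecast that C8-Ha would change before Hb-Ha along the path has the numbers leaning against it: the bond orders beyond the top put Hb-Ha ahead, though the lead is not enough on every measure for a firm call.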